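`C[C@@:6]1(c2ccc(C(F)(F)F)cc2)[CH:8]=[CH:3][CH2:7][S:5]1(=O)=O>>C/[C:6](c1ccc(C(F)(F)F)cc1)=[CH:8]\[CH:3]=[CH2:7].O=[S:5]=O`

`CC(C)C[C@@:6]1(C)[CH:8]=[CH:3][CH2:7][S:5]1(=O)=O>>CC(C)C/[C:6](C)=[CH:8]/[CH:3]=[CH2:7].O=[S:5]=O`

Read from left to right, both reactions drawn here are of one class: each is a cheletropic loss of sulfur dioxide from a 3-sulfolene to a diene.

The single change between the two: the group on C6 is a 4-(trifluoromethyl)phenyl group in the 4-(trifluoromethyl)phenyl member and an isobutyl group in the isobutyl member. The rest of the two reactants is drawn alike. Each reactant is a five-membered cyclic sulfone. Going round the ring: S5 with its two oxygens, then C6, C8, C3 and C7, and C7 is bonded back to S5. C8 and C3 share the ring double bond, C7 is a methylene, and C6 carries no hydrogen, just the methyl group and the varied group.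

Two bonds break in both reactions, C6-S5 and C7-S5, and no new bond joins atoms that were apart. Along the carbon chain, C6-C8 rises to a double bond, C3-C7 rises to a double bond, and C8-C3 drops to a single bond.

Note the position: the varied group stands directly on C6, a reacting atom at one end of a breaking bond. In the 4-(trifluoromethyl)phenyl member a phenyl ring carbon is bonded to C6, and the trifluoromethyl group stands para to that carbon. In the isobutyl member the link to C6 is the methylene carbon of the isobutyl group.

Products: sulfur dioxide, made of S5 and its two oxygens, and an open-chain conjugated diene running C6, C8, C3, C7, with C7 as the terminal methylene and C6 still bearing the methyl group and the varied group.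

A gap is called only where it is larger than 1.0 kcal/mol; both kinds of energy rest on the geometries computed at B3LYP-D3(BJ)/def2-SVP, and the harmonic frequencies are computed there too; every barrier below is computed at B3LYP-D3(BJ)/def2-SVP in the gas phase; both members' barriers are counted from the reactant at its lowest located minimum; zero-point-corrected means that the zero-point energy of the harmonic vibrations is added to the electronic energy.

For the 4-(trifluoromethyl)phenyl member the barrier in electronic energy is 18.0 kcal/mol, for the isobutyl member it is 22.5 kcal/mol: the 4-(trifluoromethyl)phenyl member has the lower one, by 4.5 kcal/mol.

The barriers in the zero-point-corrected energy are 16.1 kcal/mol for the 4-(trifluoromethyl)phenyl member and 20.6 kcal/mol for the isobutyl member; between the two lies a gap of 4.5 kcal/mol, the 4-(trifluoromethyl)phenyl member being the lower.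

Between electronic energy and the zero-point-corrected energy the two barriers move by -1.9 kcal/mol (the 4-(trifluoromethyl)phenyl member) and -1.9 kcal/mol (the isobutyl member): taken as the isobutyl member's barrier less the 4-(trifluoromethyl)phenyl member's, the gap is +4.5 kcal/mol before the change and after, no move to the tenth.

Among 397 counted pairs that 293 reactions of the class form, the median size of a barrier's move is 1.9 kcal/mol, that of a gap's move 0.2 kcal/mol; 0.3 kcal/mol or less holds for eight of ten gaps; 225 of the pairs have a gap that is called in electronic energy: in the zero-point-corrected energy the order is kept in 211 of these, turned round in none and too close to call in 14; this pair is one of those counted.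

When a further pair of the class is taken up, take the gap in electronic energy as the estimate of the gap in the zero-point-corrected energy, usually to within 0.3 kcal/mol; the barriers themselves move at least twice as far: 1.9 kcal/mol in the median against 0.2 kcal/mol; these numbers leave aside how near the harmonic treatment comes to the truth.

This pair's own move of the gap, 0.0 kcal/mol, lies within the 0.3 kcal/mol of eight in ten; the 4-(trifluoromethyl)phenyl member has the lower barrier in electronic energy and in the zero-point-corrected energy alike: the order holds.

How often such an estimate holds was counted on some computed cases of the class; for further cases it may hold less often.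

Outside that comparison, on the same geometries, the more reliable ωB97M-V/def2-TZVP gives electronic barriers of 32.5 kcal/mol for the 4-(trifluoromethyl)phenyl member and 36.0 kcal/mol for the isobutyl member.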